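Start with the drawing: `COC(=O)C[C:7]1=[C:6](C(F)(F)F)[N:2](C)[C:8](=[O:1])[C:5]1=O>>COC(=O)C[C:7](/[C:6](C(F)(F)F)=[N:2]/C)=[C:5]=O.[C-:8]#[O+:1]`. As drawn, from left to right, this step is a loss of carbon monoxide from a pyrrole-2,3-dione to an imidoylketene. What sits on or next to the reacting atoms? N2 carries a methyl group, C6 a trifluoromethyl group, and C7 a methylene group bearing the methyl ester. C8 is an amide carbonyl carbon, bonded to N2 and double-bonded to O1. C5 is a ketone carbonyl carbon, bonded to C7, and it is the direct neighbour of C8. The ring has five atoms: N2, C8, C5, C7 and C6, with a double bond between C7 and C6.

Which bonds must break? Two of them: N2-C8 and C8-C5, the two ring bonds at C8. C8 leaves with O1 as carbon monoxide. The double bond C8-O1 of the ring is a triple bond in that small molecule, drawn with a formal negative charge on C8 and a formal positive charge on O1.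

What becomes of the open chain? N2-C6 rises to a double bond, and N2 is then bonded to C6 and its methyl group alone. C7-C6 drops to a single bond. C5-C7 rises to a double bond, and C5 now carries double bonds to two partners, C7 and its own oxygen.

Barriers are heights above the reactant at its lowest located minimum; the geometries are those optimised in the gas phase, and a solvent model enters by single-point energies on them; barriers are told in electronic energy, at B3LYP-D3(BJ)/def2-SVP. For this step the calculation gives a barrier of 51.2 kcal/mol in the gas phase and of 53.0 kcal/mol in a conductor-like polarizable continuum model of toluene; that makes a shift of +1.8 kcal/mol. Among the steps counted for the class, 245 in all, the shift of the barrier has +2.8 kcal/mol as its median and +2.1 kcal/mol to +3.2 kcal/mol as the span of eight in ten; this step belongs to those counted and lies below that span. Where a further step of this class comes in, its barrier in the gas phase plus 2.8 kcal/mol stands for the one in the conductor-like model of toluene, in most cases within 0.7 kcal/mol (so far does the span reach from its median); what the margin covers is the shift's spread among the counted steps, not a model's error. With this step's own numbers the rule reads 51.2 kcal/mol plus 2.8 kcal/mol, or 54.0 kcal/mol; the barrier computed in the conductor-like model of toluene is 53.0 kcal/mol, so that 1.0 kcal/mol lies between the two, outside the margin; the barrier in the gas phase, left as it is, lies 1.8 kcal/mol from the value computed in the conductor-like model of toluene.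

How often such an estimate holds was counted on some computed cases of the class; for further cases it may hold less often.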